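Two new bonds have to be made in `[N-:1]=[N+:5]=[O:3].C[C:6](CC#N)=[CH2:2]>>C[C@:6]1(CC#N)[N:1]=[N:5][O:3][CH2:2]1`: O3-C2 forms between the oxygen of one molecule and the methylene end of the other, and N1-C6 forms between the end nitrogen and the inner alkene carbon. O3-N5 drops to a single bond, and C2-C6 drops to a single bond. The first molecule is nitrous oxide, a chain of three atoms with oxygen O3 at one end and nitrogen N1 at the other; it is drawn with a negative charge on N1 and a positive charge on the central nitrogen N5. The second molecule is a small nitrile with one carbon-carbon double bond. C2 of that double bond carries two hydrogens. C6 carries a methyl group and a methylene group, and that methylene holds the cyano group. The product is a neutral ring of five atoms. Its C6 now has four different groups and is a stereocentre.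

The numbers of 33 reactions of our own computing, each, as drawn, a 1,3-dipolar cycloaddition of nitrous oxide to an alkene, stand together on a card (a summary in numbers, counted over reactions of one class) of this reaction's class; they all pair nitrous oxide with N-allylmaleimide, or a monosubstituted or 1,1-disubstituted alkene; for each the path counted is the one that bonds the substituted carbon of the alkene to the nitrogen end of the dipole. A barrier counts from the separated molecules; all energies are electronic, at ωB97M-V/def2-TZVP//B3LYP-D3(BJ)/def2-SVP in the gas phase. From 27.2 kcal/mol to 31.8 kcal/mol run the middle eight tenths of the card's barriers; the median of all is 28.8 kcal/mol. With each member left out in turn, the median of the others misses its barrier by 1.6 kcal/mol on the mean and comes within two kcal/mol for 73% of them. Estimated from the other members alone, this reaction's barrier is 28.8 kcal/mol. Computed, this reaction's barrier comes to 30.5 kcal/mol. This barrier lies inside the span in which eight of ten of the card's barriers lie. Estimate and calculation lie 1.7 kcal/mol apart, the estimate too low; on the mean the card errs by 1.6 kcal/mol, so this miss is about as large. At the saddle point, in eight of ten of the card's reactions O3-C2 measures between 1.97 Å and 2.07 Å; the card's estimate is 2.01 Å, the calculated length 2.06 Å; in eight of ten of the card's reactions N1-C6 measures between 2.02 Å and 2.07 Å; the card's estimate is 2.05 Å, the calculated length 2.03 Å.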